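`[C:7](=[O:2])([c:10]1[c:4]([n:5]o[c:8]1OC)-[c:1]1[c:6]([F:9])ccc[c:3]1[F:11])N1CCN(c2nc3n(C4CC4)cc(C(=O)O)c(=O)c3cc2[N+](=O)[O-])CC1`
`c1cc([S:18]([n:15]2[c:17](-[c:14]3[c:19](ccc[c:21]3[F:16])[F:20])[n:12]c3c2cccc3)(=O)=[O:13])ccc1`

We begin at the single bond C1-C4, the axis of `[C:7](=[O:2])([c:10]1[c:4]([n:5]o[c:8]1OC)-[c:1]1[c:6]([F:9])ccc[c:3]1[F:11])N1CCN(c2nc3n(C4CC4)cc(C(=O)O)c(=O)c3cc2[N+](=O)[O-])CC1`, molecule A. Through C1 it holds a benzene ring, and through C4 it holds an isoxazole ring. On the far side of that isoxazole, C8 carries a methoxy group. The carbonyl C7 opens into a piperazine ring, and the piperazine ends in a fused bicyclic system bearing a nitro group, a ring ketone, a carboxylic acid and a cyclopropyl group. Our second axis is the single bond C17-C14 of `c1cc([S:18]([n:15]2[c:17](-[c:14]3[c:19](ccc[c:21]3[F:16])[F:20])[n:12]c3c2cccc3)(=O)=[O:13])ccc1`, molecule B. Here C14 belongs to a benzene ring, and C17 sits in the imidazole part of a benzimidazole, with a fused benzene ring behind it. Out at S18 we find O13, a second oxygen and a phenyl group. Coordinates and energies were taken from OrbMol v2 (a neural network potential). On the board the two axes look alike in outline: each joins a benzene ring to an azole ring. They part on the azole side, where oxygen sits beside nitrogen in the isoxazole of molecule A, while a pair of nitrogens share the imidazole of molecule B, which also carries a fused benzene ring. Each shows a rotation around the bond between two aromatic rings, by way of the flat form. We take molecule A first and write down the neighbours of the axis. Next to the axis of molecule A, C10 bears an acyl carbon, N5 is bare, C3 bears a fluorine and C6 bears a fluorine. Which atoms meet as the benzene ring swings through? Going through the plane brings C3 of molecule A past N5 and C6 past C10. The angle between the two ring planes of molecule A goes from about 50° in the first minimum to 5° in the transition structure and to about 55° in the second minimum. We mark each edge in turn. Where C3 of molecule A passes N5, F11···N5 closes to 2.55 Å in the transition state, and where C6 of molecule A passes C10, the nearest approach is F9···C7 at 2.53 Å. Next we read the bond and the ring angle at the axis. C1-C4 of molecule A goes from 1.47 Å in the first minimum to 1.48 Å in the transition structure and to 1.48 Å in the second minimum. The angle C1-C4-C10 of molecule A is 127° in the first minimum, 131° in the transition structure and 127° in the second minimum. The group joined through C10-C7 of molecule A turns as well. The zero is the starting form, in gas-phase electronic energy. We reach a saddle point 8.1 kcal/mol above the start for molecule A, with 7.1 kcal/mol for the reverse step of molecule A. One starting conformer of each molecule was followed. The end of molecule A lies 1.0 kcal/mol above the start. We turn to the second axis and run the same steps. Around C17-C14 of molecule B, N12 is bare, N15 bears a sulfonyl group, C21 bears a fluorine and C19 bears a fluorine. At the transition state N15 of molecule B faces C21 and N12 faces C19. The twist about C17-C14 of molecule B reads 18° in the transition structure, against about 75° in the first minimum and about 75° in the second minimum. On the edge where N15 of molecule B faces C21, the closest contact at the saddle point is O13···F16 at 2.50 Å, and where N12 of molecule B passes C19, N12···F20 closes to 2.51 Å at the saddle. In the first minimum C17-C14 of molecule B is 1.48 Å, at the saddle point 1.49 Å, in the second minimum 1.48 Å. In the first minimum the angle N15-C17-C14 of molecule B is 123°, at the transition state 131°, in the second minimum 123°. Now we follow the arm that carries the phenyl group. A turn about S18-N15 of molecule B comes with the motion, and at the transition state the dihedral angle O13-S18-N15-C17 of molecule B comes to -88°. The board now carries a barrier of 22.4 kcal/mol for molecule B. The end of molecule B lies at 0.0 kcal/mol against the start, which counts as level. The potential was fitted to ωB97M-V with def2-TZVPD. We set the pair of barriers side by side. The barrier of molecule B is 14.3 kcal/mol higher than that of molecule A. We look back at the drawings: an isoxazole with its amide arm on one side of the board, a benzimidazole with its phenyl sulfonyl group on the other. These are different molecules, so a gap in barrier need not come from the axis alone. We leave one last note beside both drawings. One transition state was located per molecule, and more may exist.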